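The bonds to be made and broken, between labelled atoms, are read from `COC(=O)[C:6]1=[C:1](OC(F)(F)F)[C@@H:2]2CC[C@H:9]1[C:8]2=[O:4]>>COC(=O)[C:6]1=[CH:9]CC[CH:2]=[C:1]1OC(F)(F)F.[C-:8]#[O+:4]`.

The step drawn here, read from left to right, is a cheletropic loss of carbon monoxide from a cyclic ketone to a diene.

Which bonds break? C2-C8 and C9-C8 break, and these two bonds tie C8 to the carbon skeleton of the ketone. No new bond forms between atoms that stand apart in the ketone.

What is the ketone? It is a bicyclic molecule. A six-membered ring runs through C1, C2, two methylene carbons, C9 and C6, and C1-C6 is the double bond of this ring. C8 is a carbonyl carbon, double-bonded to O4, and it forms a one-atom bridge between C2 and C9.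

What sits at the reacting atoms? C1 carries the trifluoromethoxy group and C6 carries the methyl ester group. C2 and C9 each carry one hydrogen and one of the two methylene carbons.

What do the products look like? In the diene, C1-C6 drops to a single bond, C2-C1 rises to a double bond and C6-C9 rises to a double bond. The other product is carbon monoxide, made of C8 and O4. It is drawn with a triple bond, a formal negative charge on C8 and a formal positive charge on O4.

One level serves throughout, B3LYP-D3(BJ)/def2-SVP, and the energies are electronic; every structure stays as optimised in the gas phase; a solvent model changes the energy alone; a barrier is counted from the reactant at its lowest located minimum. This step has a barrier of 33.6 kcal/mol in the gas phase and one of 34.9 kcal/mol in a conductor-like polarizable continuum model of acetonitrile: the change of medium shifts the barrier by +1.3 kcal/mol. Across the 453 steps counted in this class, the shifts centre on a median of +1.9 kcal/mol, with eight of ten inside +1.0 kcal/mol to +2.4 kcal/mol; this step belongs to those counted and lies within that span. When a further step of the class is taken up, add 1.9 kcal/mol to its barrier in the gas phase to estimate the one in the conductor-like model of acetonitrile; the margin on that is 0.9 kcal/mol, the span's greatest distance from the median; the margin tells how well the one medium's barrier can stand in for the other's, nothing on the continuum model's accuracy. This step's barrier by the rule is 33.6 kcal/mol plus 1.9 kcal/mol, which is 35.5 kcal/mol; computed in the conductor-like model of acetonitrile, the barrier is 34.9 kcal/mol, a distance of 0.6 kcal/mol, inside the margin; without the 1.9 kcal/mol of the rule the gap is 1.3 kcal/mol.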